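Let us start with what is drawn. The reactant is `[NH2:9][CH:6]([OH:5])C(N)C=O`, and the carbon we care about is C6. It carries four things: the hydrogen H6, the hydroxyl oxygen O5, the amino nitrogen N9, and the carbon chain. That neighbouring carbon holds a second amino group and the aldehyde group. On the product side we have `[H]/[O+:5]=[C-:6]/C(N)C=O` and ammonia, `[NH3:9]`. So the bookkeeping is short. C6-H6 breaks, C6-N9 breaks, and N9-H6 forms. Both things that leave come off the same carbon, and they leave joined to each other. The reacting atoms C6, H6 and N9 form a ring of three atoms at the transition state. C6 is left with two neighbours, the chain carbon and O5, and the drawing gives it a negative formal charge next to a positive oxygen.

What would one expect from that alone? The forecaster reasoned that the carbon left behind is a carbene and should be very costly to make. It reasoned that the reverse reaction would need almost no activation, so the forward barrier should come close to the full cost of the products. On those grounds it expected a transition state close to the products in character. The forecaster argued that H6 is not acidic, so the bond from carbon to hydrogen should give way only once nitrogen had already pulled away from carbon. It therefore expected two recognizable stages through a single saddle point, nitrogen departing and pivoting, then hydrogen being handed over. Within the handover it expected the bond to carbon to yield before the bond to nitrogen completes.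

Now we walk the path. Two conventions: the level is B3LYP-D3(BJ)/def2-SVP in the gas phase and the energies are given in electronic energy, unless something else is named; a barrier is counted from the minimum at the reactant end of the path. And bond orders are Wiberg bond orders in the IAO basis and charges are IAO charges.

Where do the three atoms stand at the start of the stretch in which the bonds change? Look at the distance from nitrogen to H6 and at the two bonds on C6: 2% into the stretch of the path in which the bonds change, the electronic energy at B3LYP-D3(BJ)/def2-SVP in the gas phase stands at 35.9 kcal/mol above the minimum at the reactant end of the path; N9-H6 is 2.24 Å long (bond order 0.00), C6-H6 is 1.11 Å long (0.94), C6-N9 is 1.91 Å long (0.84).

Next we ask where the top is. The calculation gives this: the transition state lies at 33% of the stretch of the path in which the bonds change. The climb to it comes out as an 80.9 kcal/mol barrier in electronic energy above the minimum at the reactant end of the path at B3LYP-D3(BJ)/def2-SVP in the gas phase. On the same geometries the calculation also gives an 84.7 kcal/mol barrier in electronic energy above the minimum at the reactant end of the path at ωB97M-V/def2-TZVP//B3LYP-D3(BJ)/def2-SVP in the gas phase. On the height, the blind forecast of 62.0 kcal/mol for the barrier in electronic energy above the minimum at the reactant end of the path at B3LYP-D3(BJ)/def2-SVP in the gas phase came out 18.9 kcal/mol too low.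

On the position of the saddle point, the blind forecast that the transition state would be late does not hold: judged by how far the bond changes have come, the transition state is early.

Past the top, what we want to see is who holds H6 and how much is left between C6 and N9: 51% into the stretch of the path in which the bonds change, the electronic energy at B3LYP-D3(BJ)/def2-SVP in the gas phase stands at 72.6 kcal/mol above the minimum at the reactant end of the path; N9-H6 is 1.02 Å long (bond order 0.78), C6-H6 is 1.69 Å long (0.14), C6-N9 is 2.35 Å long (0.27). That drop from the top shows that, at this level and counted from the product end of the path, the reverse reaction needs more activation than the forecaster expected.

How does each bond pace itself along the stretch? For the bond to nitrogen, N9-H6 is half changed at 36% of the stretch of the path in which the bonds change. For the bond from carbon to hydrogen, C6-H6 is half changed at 36% of that stretch, and for the heavy-atom bond, C6-N9 is half changed at 36% of that stretch.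

On the sequence within the handover, the blind forecast that C6-H6 would change before N9-H6 along the path stays open: the calculation does not settle it.

And on the overall shape of the path, the forecast that the path would run in two stages does not hold: the path runs in one stage.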